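The bonds to be made and changed all stand in one drawing: `N#CC[C:4]#[N+:1][S-:6].COC[C:7](c1ncco1)=[O:5]>>COC[C@:7]1(c2ncco2)[S:6][N:1]=[C:4](CC#N)[O:5]1`. C4-O5 forms and S6-C7 forms. O5-C7 drops to a single bond, and C4-N1 drops to a double bond. The atoms C7, S6, N1, C4 and O5 end up in one ring, with C7 now carrying both sulfur and oxygen.

What has been changed? The ketone `COC[C:7](=[O:5])c1ncco1` is common to both reactions, and N1 and S6 stand in both as well. The one difference is the group on C4: hydrogen in `[CH:4]#[N+:1][S-:6]`, cyanomethyl in `N#CC[C:4]#[N+:1][S-:6]`. C4 is a reacting atom, one end of the new C4-O5 bond. The varied group sits directly on an atom that gains a bond.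

How far does a change at that position move the barrier? The level is ωB97M-V/def2-TZVP//B3LYP-D3(BJ)/def2-SVP in the gas phase and the energies are given in electronic energy, unless something else is named; a barrier is counted from the separated molecules. Going from the hydrogen member to the cyanomethyl member lowers the barrier in electronic energy above the separated molecules at ωB97M-V/def2-TZVP//B3LYP-D3(BJ)/def2-SVP in the gas phase by 6.0 kcal/mol, from 6.5 kcal/mol to 0.5 kcal/mol.

What does each transition state look like? Charges are IAO charges and bond orders are Wiberg bond orders in the IAO basis, at B3LYP-D3(BJ)/def2-SVP. The transition state is early in both members. The group stands on C4. The next bond to ask about is C4-O5. The optimised structures have C4-O5 at 1.98 Å and S6-C7 at 2.62 Å at the transition state of the hydrogen member, and C4-O5 at 1.98 Å and S6-C7 at 2.56 Å at the transition state of the cyanomethyl member. Set side by side, the two members are about the same in the C4-O5 distance, the charge on S6, the charge on O5 and the charge on C7, all at the transition state.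

What of the other new bond, S6-C7, between the sulfur and the ketone carbon? S6-C7 at the transition state of the cyanomethyl member, 2.56 Å, is shorter than that bond at the transition state of the hydrogen member, 2.62 Å.

And the charge on the atom that carries the varied group? In the calculation, the charge on C4 at the transition state of the cyanomethyl member, 0.26 e, is more positive than that at the transition state of the hydrogen member, 0.08 e.

Where does each reaction end? Both close the same ring, and the two products, `COC[C@@:7]1(c2ncco2)[O:5][CH:4]=[N:1][S:6]1` and `COC[C@@:7]1(c2ncco2)[O:5][C:4](CC#N)=[N:1][S:6]1`, differ in the group on C4 alone. The reaction energy in electronic energy between the separate, relaxed molecules of the two sides at ωB97M-V/def2-TZVP//B3LYP-D3(BJ)/def2-SVP in the gas phase for the cyanomethyl member, -45.9 kcal/mol, is lower than that for the hydrogen member, -40.3 kcal/mol.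

One last question: what do the two barriers look like at the level used for the geometries? In the calculation, the barrier in electronic energy above the separated molecules at B3LYP-D3(BJ)/def2-SVP in the gas phase for the hydrogen member, 2.9 kcal/mol, is higher than that for the cyanomethyl member, -2.8 kcal/mol.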